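`C[B:5](C)[O:7][C:1](C(F)(F)F)=[CH2:6].[CH2:4]=[O:2]`

The bonds to be made are C6-C4 and B5-O2, and the bond to be broken is O7-B5, all on this drawing: `C[B:5](C)[O:7][C:1](C(F)(F)F)=[CH2:6].[CH2:4]=[O:2]>>C[B:5](C)[O:2][CH2:4][CH2:6][C:1](C(F)(F)F)=[O:7]`. As drawn, from left to right, this step is an aldol addition of a boron enolate to an aldehyde over a ring of six in which boron passes from the enolate's oxygen to the aldehyde's. On the left stands the boron enolate `[CH2:6]=[C:1]([O:7][B:5](C)C)C(F)(F)F`. Its C6 is a methylene end, double-bonded to C1. C1 carries the trifluoromethyl group and O7, and O7 is bonded to B5, a boron with two methyl groups. Next to it stands the aldehyde `[CH2:4]=[O:2]`, which is formaldehyde: C4 has two hydrogens and a double bond to O2, and no carbon group at all. On the right is one open-chain molecule, `C[B:5](C)[O:2][CH2:4][CH2:6][C:1](=[O:7])C(F)(F)F`, a trifluoromethyl ketone with a boron-oxygen end. Read along the chain, B5 with its two methyl groups is bonded to O2, O2 to C4, C4 to C6, C6 to C1, and C1 to O7 and the trifluoromethyl group. C1-O7 rises to a double bond, the ketone's carbonyl. C6-C1 drops to a single bond, and O2-C4 drops to a single bond as well. C6 and C4 each carry two hydrogens in the product, and neither is a stereocentre. A reaction energy is the difference between the separate, relaxed molecules of the two sides; the energies are electronic, in the gas phase; the two levels differ in how the energy is computed, not in the structures: the geometries are those of B3LYP-D3(BJ)/def2-SVP. From B3LYP-D3(BJ)/def2-SVP to B3LYP-D3(BJ)/def2-TZVP this step's reaction energy goes from -31.8 kcal/mol to -27.9 kcal/mol: the reaction energy shifts by +3.9 kcal/mol. For this class (54 counted steps), shifts run from +3.9 kcal/mol to +5.6 kcal/mol in eight cases of ten, with a median of +4.9 kcal/mol; among those counted, this step lies at the lower end of that span. With a further step of this class in hand, the class's rule gives that step's reaction energy at B3LYP-D3(BJ)/def2-TZVP as the one at B3LYP-D3(BJ)/def2-SVP plus 4.9 kcal/mol, usually to within 1.0 kcal/mol, that span's farthest reach from its median; the margin tells how well the one level can stand in for the other in this class, not how accurate either is. This step by the rule: -31.8 kcal/mol plus 4.9 kcal/mol comes to -26.9 kcal/mol; at B3LYP-D3(BJ)/def2-TZVP the calculation gives -27.9 kcal/mol; the two values lie 1.0 kcal/mol apart, inside the margin.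

How often such an estimate holds was counted on some computed cases of the class; for further cases it may hold less often.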